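`CC[C@@:8]1(c2cccc(Cl)c2)[CH2:6][C:2](=O)[O:1]1`

An ethyl group and a meta-chlorophenyl group sit on C8 in the reaction as drawn, `CC[C@@:8]1(c2cccc(Cl)c2)[CH2:6][C:2](=O)[O:1]1>>CC[C:8](c1cccc(Cl)c1)=[CH2:6].O=[C:2]=[O:1]`. The step drawn here, read from left to right, is a loss of carbon dioxide from a beta-lactone ([2+2] cycloreversion to an alkene). The lactone `CC[C@@:8]1(c2cccc(Cl)c2)[CH2:6][C:2](=O)[O:1]1` is a four-membered ring of C8, C6, C2 and O1. C8 is a stereocentre and carries no hydrogen. C6 is a methylene group between C8 and the carbonyl carbon C2. C2 bears the carbonyl oxygen as well as the ring oxygen O1, and O1 is tied to C8 on its other side. Two bonds of the ring break: C6-C2 and C8-O1. C6-C8 rises to a double bond, which gives the alkene `[CH2:6]=[C:8](CC)c1cccc(Cl)c1`, with C6 as its methylene end and the stereocentre at C8 gone. O1-C2 rises to a double bond, which gives carbon dioxide, `O=[C:2]=[O:1]`, made up of C2 and its two oxygens. No structure was relaxed in a solvent model: each such model acts on the gas-phase geometries as they are; all barriers rest on electronic energies from B3LYP-D3(BJ)/def2-SVP; as its zero a barrier has the reactant at its lowest located minimum. This step has a barrier of 33.2 kcal/mol in the gas phase and one of 30.2 kcal/mol in a conductor-like polarizable continuum model of toluene, a shift of -3.0 kcal/mol with the change of medium. In the class as counted, 172 steps, the same change of medium shifts the barrier by -2.1 kcal/mol in the median, and by -3.5 kcal/mol to -0.3 kcal/mol in eight of ten; this step is one of the counted; it lies within that span. Should a further step of the class come up, its barrier in the gas phase less 2.1 kcal/mol stands for the one in the conductor-like model of toluene; the margin on that is 1.8 kcal/mol (so far does the span reach from its median); the margin tells how well the one medium's barrier can stand in for the other's, nothing on the continuum model's accuracy; more than half of the median shift is margin here (1.8 kcal/mol of 2.1 kcal/mol): the direction carries to a further step, the size much less so. This step's barrier by the rule is 33.2 kcal/mol less 2.1 kcal/mol, which is 31.1 kcal/mol, beside 30.2 kcal/mol computed in the conductor-like model of toluene, so that 0.9 kcal/mol lies between the two, inside the margin; had nothing been taken off, 3.0 kcal/mol would lie between the two.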